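On seeing `CN1C[C:9]2(C)[O:5][N:7]2C1=O` and `C[C:9]1=[O+:5][N:7]=C([O-])N(C)C1`, the forecaster thought of a three-membered ring opening with separation of charge. The drawn structures set the frame. In the reactant C9, O5 and N7 make up a ring of three atoms, fused through C9 and N7 to a five-membered ring that holds the carbonyl group. C9 also carries a methyl group, and N7 is bonded to the carbonyl carbon. In the step C9-N7 breaks, while O5 stays bonded to both of its neighbours, so a six-membered ring results. In the product as drawn, O5 bears a formal positive charge and the former carbonyl oxygen a formal negative one.

The forecaster reasoned that positive charge developing on C9 would be supported by the lone pairs of O5 and weakly by the methyl group. It reasoned that the electron pair left on N7 would flow into the neighbouring carbonyl group and spread the negative charge onto its oxygen. Opening of the small ring was expected to help the step along. Against this, the forecaster argued that separated charges without any surrounding medium should make the product costly in energy. The transition state should therefore come late on the path, with the charge separation largely developed and C9-N7 considerably stretched. The forecaster judged that the groups at the two ends of the breaking bond would ease the barrier, but that the cost of separating charge would remain in it.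

The geometry comes next. The calculation gives a C9-N7 distance of 1.44 Å at the reactant end of the path and a C9-N7 distance of 2.21 Å at the transition state. The saddle point has a single imaginary frequency of 300i cm-1, and the path has a single stage. For what follows, the charges are IAO charges and the bond orders are of Wiberg's kind, in the IAO basis, at B3LYP-D3(BJ)/def2-SVP. At the saddle point the calculation finds a bond order of 0.23 for C9-N7 at the transition state and a bond order of 1.44 for C9-O5. As to how far the cleavage has gone, C9-N7 stands at 104% of its change in bond order. The charges on the two ends of the bond can be set beside this. On the carbon end the calculation gives a charge of 0.32 e on C9 at the reactant end of the path and a charge of 0.42 e on C9 at the transition state. On the nitrogen end it gives a charge of -0.15 e on N7 at the reactant end of the path and a charge of -0.28 e on N7 at the transition state.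

The energies need a convention: the level is M06-2X/def2-TZVP//B3LYP-D3(BJ)/def2-SVP in the gas phase and the energies are given in electronic energy, unless something else is named; a barrier is counted from the minimum at the reactant end of the path. For the opening of the ring the calculation gives a barrier of 46.3 kcal/mol in electronic energy above the minimum at the reactant end of the path at M06-2X/def2-TZVP//B3LYP-D3(BJ)/def2-SVP in the gas phase. Across the whole step it gives a reaction energy of 30.1 kcal/mol in electronic energy between the minima at the two ends of the path at M06-2X/def2-TZVP//B3LYP-D3(BJ)/def2-SVP in the gas phase.

The verdicts can now be taken item by item. On the position of the transition state: the blind forecast that the transition state would be late holds: the transition state is late. On the length of the breaking bond: the blind forecast of 2.05 Å for C9-N7 at the transition state came out 0.16 Å too short. On the height of the barrier: the blind forecast of 28.0 kcal/mol for the barrier in electronic energy above the minimum at the reactant end of the path at M06-2X/def2-TZVP//B3LYP-D3(BJ)/def2-SVP in the gas phase came out 18.3 kcal/mol too low.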